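When someone quotes "the barrier" for this step, which number do they mean, and how high is it?

Start with the drawing, `C/[N:8]=[N+:1](\C)[N-:3]C.COC(=O)[CH:2]=[CH2:6]>>COC(=O)[C@@H:2]1[N:3](C)[N:1](C)[N:8](C)[CH2:6]1`. Each of the three nitrogens N3, N1 and N8 carries a methyl group. N3 has the formal negative charge, N1 has the formal positive charge, and N8 is doubly bonded to N1. On the other partner, C2 bears the ester group, while C6 is a bare methylene end. Two bonds must form: N8-C6 and N3-C2. The product is drawn with a five-membered ring of three nitrogens and two carbons. The transition state in question is the endo one, with the ester carbonyl group s-cis to the reacting C2-C6 double bond.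

The step drawn here, read from left to right, is a 1,3-dipolar cycloaddition of an azimine to an alkene.

The forecaster reasoned that methyl groups on all three nitrogens would resist the approach of the alkene, and that the barrier would stand above that of a bare dipole. The forecaster reasoned that the step would trade one carbon-carbon pi bond and a weak nitrogen-nitrogen pi bond for two nitrogen-carbon sigma bonds. It thought that the charge separation of the azimine would be relieved. It expected neighbouring nitrogen lone pairs in the product to repel one another and to temper the energy released. The forecaster concluded that the step should run clearly downhill.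

Any barrier needs a stated convention: barriers are counted from the separated molecules; unless something else is named they are given in electronic energy, in the gas phase, at ωB97M-V/def2-TZVP//B3LYP-D3(BJ)/def2-SVP. On that convention the calculation arrives at an 11.3 kcal/mol barrier in electronic energy above the separated molecules at ωB97M-V/def2-TZVP//B3LYP-D3(BJ)/def2-SVP in the gas phase. The blind forecast of 15.0 kcal/mol for the barrier in electronic energy above the separated molecules at ωB97M-V/def2-TZVP//B3LYP-D3(BJ)/def2-SVP in the gas phase was 3.7 kcal/mol too high.

Now walk through the kinds of energy, one at a time. Zero-point energy comes in with a 13.0 kcal/mol barrier in electronic energy with zero-point energy above the separated molecules at ωB97M-V/def2-TZVP//B3LYP-D3(BJ)/def2-SVP in the gas phase. The enthalpy of activation is the heat content of the saddle point minus that of the separated molecules, with zero-point energy and thermal motion included. For this step the enthalpy gives a 12.3 kcal/mol barrier in enthalpy above the separated molecules at ωB97M-V/def2-TZVP//B3LYP-D3(BJ)/def2-SVP in the gas phase. Free energy then brings a 26.2 kcal/mol barrier in free energy (harmonic, 1 atm) above the separated molecules at ωB97M-V/def2-TZVP//B3LYP-D3(BJ)/def2-SVP in the gas phase. Treating the low modes after Grimme yields a 26.7 kcal/mol barrier in free energy (low modes after Grimme, 1 atm) above the separated molecules at ωB97M-V/def2-TZVP//B3LYP-D3(BJ)/def2-SVP in the gas phase. The other standard state yields a 24.3 kcal/mol barrier in free energy (harmonic, 1 M) above the separated molecules at ωB97M-V/def2-TZVP//B3LYP-D3(BJ)/def2-SVP in the gas phase. With both choices in place the step has a 24.8 kcal/mol barrier in free energy (low modes after Grimme, 1 M) above the separated molecules at ωB97M-V/def2-TZVP//B3LYP-D3(BJ)/def2-SVP in the gas phase.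

Next, keep the geometries and change only the method. The barrier in electronic energy above the separated molecules in the gas phase, always with the saddle point and the minima on both sides as optimised at B3LYP-D3(BJ)/def2-SVP, comes to 5.9 kcal/mol at B3LYP-D3(BJ)/def2-SVP, 15.4 kcal/mol at B3LYP/6-31G(d), 8.5 kcal/mol at M06-2X/6-311+G(d,p), 8.8 kcal/mol at PBE0-D3(BJ)/def2-TZVP and 11.3 kcal/mol at ωB97M-V/def2-TZVP. Each method can also be held against the one that made the geometries. Set against B3LYP-D3(BJ)/def2-SVP, B3LYP/6-31G(d)//B3LYP-D3(BJ)/def2-SVP raises the barrier, counted from the separated molecules, by 9.5 kcal/mol, both in electronic energy in the gas phase. In the same way, set against B3LYP-D3(BJ)/def2-SVP, M06-2X/6-311+G(d,p)//B3LYP-D3(BJ)/def2-SVP raises the barrier, counted from the separated molecules, by 2.6 kcal/mol, both in electronic energy in the gas phase. Likewise, set against B3LYP-D3(BJ)/def2-SVP, PBE0-D3(BJ)/def2-TZVP//B3LYP-D3(BJ)/def2-SVP raises the barrier, counted from the separated molecules, by 2.9 kcal/mol, both in electronic energy in the gas phase.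

That leaves the question of where the step leads. The path spans a reaction energy of -23.0 kcal/mol in electronic energy between the minima at the two ends of the path at ωB97M-V/def2-TZVP//B3LYP-D3(BJ)/def2-SVP in the gas phase. The geometry's own method finds a reaction energy of -16.2 kcal/mol in electronic energy between the minima at the two ends of the path at B3LYP-D3(BJ)/def2-SVP in the gas phase. The two sides show a reaction energy of -34.4 kcal/mol in electronic energy between the separate, relaxed molecules of the two sides at ωB97M-V/def2-TZVP//B3LYP-D3(BJ)/def2-SVP in the gas phase. The blind forecast of -32.0 kcal/mol for the reaction energy in electronic energy between the separate, relaxed molecules of the two sides at ωB97M-V/def2-TZVP//B3LYP-D3(BJ)/def2-SVP in the gas phase was 2.4 kcal/mol too high.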